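`CCO[C:10]1=[C:1](F)[C:2](=[O:7])[C:8](=[O:6])[O:9]1`

Draw the left side and start with the ring, which has five atoms: O9, C10, C1, C2 and C8. C10 carries the ethoxy group and is double-bonded to C1, which carries the fluorine. Next along the ring, C2 is a ketone carbon bearing O7, and C8 is a carbonyl carbon bearing O6, set between C2 and the ring oxygen O9. The reaction as drawn is `CCO[C:10]1=[C:1](F)[C:2](=[O:7])[C:8](=[O:6])[O:9]1>>CCO[C:10]([C:1](F)=[C:2]=[O:7])=[O:9].[C-:8]#[O+:6]`.

The step drawn here, read from left to right, is a loss of carbon monoxide from a furan-2,3-dione to an alpha-oxoketene.

Two bonds break, O9-C8 and C8-C2, and C8 leaves with O6 as carbon monoxide. In the remaining chain C2-C1 rises to a double bond, C1-C10 drops to a single bond and O9-C10 rises to a double bond. That gives an ester carbon at C10 and a ketene at C2.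

The forecaster reasoned that two carbonyl carbons side by side in the ring would leave it ready to open, and that the strong triple bond of carbon monoxide and the product carbonyls should help. It reasoned that the ethoxy group on C10 should ease the product side too. Against this the forecaster argued that two single bonds would break in one motion, and that the fluorine beside the ketene should make the product side a bit less favourable. The forecaster concluded that the reaction energy should come out uphill and that heat should be enough to reach the barrier.

How high is the climb? Here the level is ωB97M-V/def2-TZVP//B3LYP-D3(BJ)/def2-SVP in the gas phase, energies are told in electronic energy and a barrier is measured from the reactant at its lowest located minimum, save where something else is named. The calculation gives the loss of carbon monoxide a barrier of 20.2 kcal/mol at ωB97M-V/def2-TZVP//B3LYP-D3(BJ)/def2-SVP in the gas phase, in electronic energy, above the reactant at its lowest located minimum. On the height of the climb, the blind forecast of 33.0 kcal/mol for the barrier in electronic energy above the reactant at its lowest located minimum at ωB97M-V/def2-TZVP//B3LYP-D3(BJ)/def2-SVP in the gas phase came out 12.8 kcal/mol too high.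

From where is that counted? The path has a starting point of its own, and from there the climb comes to a barrier of 19.7 kcal/mol at ωB97M-V/def2-TZVP//B3LYP-D3(BJ)/def2-SVP in the gas phase, in electronic energy, above the minimum at the reactant end of the path.

Now keep the structures as they are and change the method. With the saddle point and the minima on both sides kept as optimised at B3LYP-D3(BJ)/def2-SVP, the barrier in electronic energy above the reactant at its lowest located minimum in the gas phase comes to 21.7 kcal/mol at B3LYP-D3(BJ)/def2-SVP, 28.2 kcal/mol at PBE0-D3(BJ)/def2-SVP, 25.7 kcal/mol at PBE0-D3(BJ)/def2-TZVP, 26.1 kcal/mol at ωB97X-D/def2-SVP and 20.2 kcal/mol at ωB97M-V/def2-TZVP. Taking the methods in turn, from B3LYP-D3(BJ)/def2-SVP to PBE0-D3(BJ)/def2-SVP//B3LYP-D3(BJ)/def2-SVP the barrier, counted from the reactant at its lowest located minimum, rises by 6.5 kcal/mol; both barriers are in electronic energy in the gas phase. Next, from B3LYP-D3(BJ)/def2-SVP to PBE0-D3(BJ)/def2-TZVP//B3LYP-D3(BJ)/def2-SVP the barrier, counted from the reactant at its lowest located minimum, rises by 4.0 kcal/mol; both barriers are in electronic energy in the gas phase. The last comparison is this one: from B3LYP-D3(BJ)/def2-SVP to ωB97X-D/def2-SVP//B3LYP-D3(BJ)/def2-SVP the barrier, counted from the reactant at its lowest located minimum, rises by 4.4 kcal/mol; both barriers are in electronic energy in the gas phase.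

That leaves where the step leads. The step has a reaction energy of 6.8 kcal/mol at ωB97M-V/def2-TZVP//B3LYP-D3(BJ)/def2-SVP in the gas phase, in electronic energy, between the minima at the two ends of the path. The same path shows a reaction energy of 13.2 kcal/mol at B3LYP-D3(BJ)/def2-SVP in the gas phase, in electronic energy, between the minima at the two ends of the path. The step comes to a reaction energy of 9.0 kcal/mol at ωB97M-V/def2-TZVP//B3LYP-D3(BJ)/def2-SVP in the gas phase, in electronic energy, between the separate, relaxed molecules of the two sides. The blind forecast of 6.0 kcal/mol for the reaction energy in electronic energy between the separate, relaxed molecules of the two sides at ωB97M-V/def2-TZVP//B3LYP-D3(BJ)/def2-SVP in the gas phase came out 3.0 kcal/mol too low.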